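Notes to self on one ring contraction, `[H]/N=C\[C:3]1=[CH:9][C:4](=O)[O:8]C1>>[H]/N=C\[C:3]1([CH:9]=[C:4]=O)C[O:8]1`. Reading the reactant `[H]/N=C\[C:3]1=[CH:9][C:4](=O)[O:8]C1` as drawn: a five-membered lactone ring. C3 is a ring carbon that carries the imine side chain and is joined to the ring methylene group on its other side. C3 is double-bonded to C9, which bears one hydrogen. C9 is attached to the carbonyl carbon C4, and C4 is attached to the ring oxygen O8, which closes the ring through the same methylene group.

In the product `[H]/N=C\[C:3]1([CH:9]=[C:4]=O)C[O:8]1` the oxygen has changed partners. C4-O8 breaks, and C3-O8 forms, so O8, C3 and the methylene carbon now make a three-membered epoxide ring. C3-C9 drops to a single bond, and C4-C9 rises to a double bond, which leaves a ketene group hanging off C3 next to the imine side chain. At the saddle point the reacting atoms C3, C9, C4 and O8 form a ring of four atoms.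

The saddle point and the minima on both sides were optimised at B3LYP-D3(BJ)/def2-SVP; the other two levels are single points on those structures. Questions to keep in mind: how high is the barrier for moving O8 across, and what does each of the other levels do to that number?

Convention for the energies: what follows is electronic energy at B3LYP-D3(BJ)/def2-SVP in the gas phase wherever nothing else is named, with each barrier counted from the minimum at the reactant end of the path.

Shifts come ahead of the barriers themselves. For this saddle point, going from B3LYP-D3(BJ)/def2-SVP to M06-2X/def2-TZVP//B3LYP-D3(BJ)/def2-SVP, in electronic energy in the gas phase, raises the barrier, counted from the minimum at the reactant end of the path, by 5.8 kcal/mol. With the third level, going from B3LYP-D3(BJ)/def2-SVP to ωB97M-V/def2-TZVP//B3LYP-D3(BJ)/def2-SVP, in electronic energy in the gas phase, raises the barrier, counted from the minimum at the reactant end of the path, by 2.2 kcal/mol.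

Now the barriers, same order of levels: keeping the structures of the saddle point and of the minima on both sides as B3LYP-D3(BJ)/def2-SVP gave them, the barrier in electronic energy above the minimum at the reactant end of the path in the gas phase is 74.1 kcal/mol at B3LYP-D3(BJ)/def2-SVP, 79.9 kcal/mol at M06-2X/def2-TZVP and 76.3 kcal/mol at ωB97M-V/def2-TZVP.

What about the energy of the epoxide ketene relative to the lactone? The geometry's own level yields a reaction energy of 46.3 kcal/mol in electronic energy between the minima at the two ends of the path at B3LYP-D3(BJ)/def2-SVP in the gas phase. The first single point comes out with a reaction energy of 41.0 kcal/mol in electronic energy between the minima at the two ends of the path at M06-2X/def2-TZVP//B3LYP-D3(BJ)/def2-SVP in the gas phase. For the remaining one the calculation finds a reaction energy of 43.1 kcal/mol in electronic energy between the minima at the two ends of the path at ωB97M-V/def2-TZVP//B3LYP-D3(BJ)/def2-SVP in the gas phase.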